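Looking at `C[c:2]1[n:5][n:4][cH:7][n:3][n:8]1.CC[C:6](C(=O)OC)=[CH2:1]>>CC[C@@:6]1(C(=O)OC)[C@@:2]2(C)[N:5]=[N:4][C@H:7]([N:3]=[N:8]2)[CH2:1]1`, which bonds have to be made, which have to go, and what is each molecule on the two sides?

As drawn, from left to right, this step is a Diels-Alder reaction of an azine with an alkene or allene.

Two bonds form, C2-C6 and C7-C1, and each joins a carbon of one reactant to a carbon of the other. No pair of atoms bonded on the left comes apart on the right; what goes is multiple-bond character. C6-C1 drops to a single bond. In the ring of the azine, C2-N5, C2-N8, N4-C7 and N3-C7 each drops to a single bond, while N5-N4 and N8-N3 each rises to a double bond.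

Now the molecules themselves. The azine `C[c:2]1[n:5][n:4][cH:7][n:3][n:8]1` is a tetrazine, a six-membered ring of four nitrogens and two carbons. Its carbons, C2 and C7, stand opposite each other across the ring, C2 carrying a methyl group and C7 a hydrogen. The alkene `[CH2:1]=[C:6](CC)C(=O)OC` has a methylene end, C1, with two hydrogens, and its other alkene carbon, C6, carries an ethyl group and a methyl ester group.

The right-hand side is a single molecule, `CC[C@:6]1(C(=O)OC)[CH2:1][C@H:7]2[N:3]=[N:8][C@:2]1(C)[N:5]=[N:4]2`, a bicycle in which two bridgehead carbons are linked by three bridges of two atoms each. C2 and C7 are the bridgeheads, and the bridges are C6-C1, N5-N4 and N8-N3. The new C2-C6 bond joins two carbons that carry no hydrogen; the new C7-C1 bond joins two carbons that do. The product is drawn with a defined configuration at C2, C6 and C7.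

Both reaction energies are differences between the separate, relaxed molecules of the two sides, product side less reactant side; the class is one in which two molecules become one; geometries, harmonic frequencies and energies are all computed at B3LYP-D3(BJ)/def2-SVP in the gas phase; 298.15 K, every species an ideal gas at 1 atm.

This step has an electronic reaction energy of -18.6 kcal/mol; in free energy it stands at 1.7 kcal/mol: a correction of +20.3 kcal/mol.

Two molecules end as one, so free motion has turned into vibration: the entropy term alone comes to +17.5 kcal/mol; the rest of the correction, +2.8 kcal/mol, is zero-point energy and thermal enthalpy.

Taking every class together, over 22,021 computed steps in which two molecules become one, none larger than 28 non-hydrogen atoms, the median of the corrections is +18.1 kcal/mol and four in five fall between +16.1 kcal/mol and +19.7 kcal/mol; where no class is known, add 18.1 kcal/mol to the electronic reaction energy and keep a margin of 2.0 kcal/mol. That margin comes from the classes counted, most of them cycloadditions, and does not hold for every class: many steps that join two molecules add only about 15 kcal/mol.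

For the 586 steps counted in this class alone the correction has a median of +18.7 kcal/mol and spans +17.4 kcal/mol to +20.2 kcal/mol in four cases of five; this step's own correction lies over that range.

For a further step of the class: add 18.7 kcal/mol to its electronic reaction energy to obtain the one in free energy; margin 1.5 kcal/mol, as far as that range reaches from the median; the two margins come from how far the corrections scatter; the error of the level itself is in neither.

The coarser rule, worked on this step, gives -0.5 kcal/mol where the calculation has 1.7 kcal/mol: 2.2 kcal/mol apart, outside the coarser rule's margin of 2.0 kcal/mol.

With the class known, -18.6 kcal/mol plus 18.7 kcal/mol comes to 0.1 kcal/mol, which leaves 1.6 kcal/mol to the computed 1.7 kcal/mol, outside the class's margin of 1.5 kcal/mol; the nearer estimate is the class's. This step's electronic reaction energy is better taken from ωB97M-V/def2-TZVP, which on the same geometries gives -22.1 kcal/mol. In free energy that makes -1.8 kcal/mol, too near zero to call uphill or downhill.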